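Which groups sit on the reacting atoms? The step as drawn is `CC(=O)[CH:4]=[N+:3]=[N-:7].CS/[CH:6]=[CH:9]/C>>CS[C@@H:6]1[N:7]=[N:3][C@H:4](C(C)=O)[C@H:9]1C`. One partner, `CC(=O)[CH:4]=[N+:3]=[N-:7]`, has a chain of three atoms: C4, N3 and N7. C4 carries one hydrogen and an acetyl group, so the ketone carbonyl carbon is bonded straight to it. N3, in the middle, bears a formal positive charge, and N7, at the end, bears a formal negative charge and no substituent. The other partner, `CS/[CH:6]=[CH:9]/C`, brings the double bond C9-C6. C6 carries one hydrogen and a methylthio group, with the sulfur bonded straight to it. C9 carries one hydrogen and a methyl group. These two substituents are drawn trans across the double bond.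

Where do the partners join? The product, `CS[C@@H:6]1[N:7]=[N:3][C@H:4](C(C)=O)[C@H:9]1C`, gives the connectivity. It is a five-membered ring, read round as C6, N7, N3, C4, C9 and back to C6. C4-C9 is a new bond, and N7-C6 is a new bond. The carbon end of the chain thus joins the methyl-bearing carbon, and the nitrogen end joins the sulfur-bearing carbon. C6 now has sulfur and nitrogen on the same carbon, C4 still bears the acetyl group and C9 still bears the methyl group. N3 and N7 are neutral as drawn and joined by a double bond, and C4, C6 and C9 are stereocentres.

What shape does the step pass through? The two new bonds form in the same step. The transition state has the reacting atoms in a ring of five atoms, and the acetyl carbonyl group is turned s-trans to the reacting double bond C4-N3.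

How high is this transition state?

Energies are electronic, at B3LYP-D3(BJ)/def2-SVP; the barrier is counted from the complex of the two partners; each number in a solvent rests on single points at the gas-phase geometries and is set against the gas phase; 0.5 kcal/mol or less counts as about the same. In the calculation this step has a barrier of 23.1 kcal/mol in the gas phase.

Acetonitrile raises the barrier by 0.7 kcal/mol in the conductor-like model and lowers it by 0.1 kcal/mol in SMD: the second counts as about the same as in the gas phase. Toluene raises the barrier by 0.3 kcal/mol in the conductor-like model and lowers it by 0.3 kcal/mol in SMD: both count as about the same as in the gas phase. Between the two solvents in the conductor-like model the barrier differs by 0.4 kcal/mol, which counts as about the same.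

The charges are IAO charges. The labelled atoms are C4, N3 and N7 of the three-atom chain and C6 and C9 of the double bond; at them C4-C9 and N7-C6 form, C4-N3 and C9-C6 drop to a single bond, and N3-N7 is drawn double on both sides. The labelled atoms bear 0.26 e less charge, whatever its sign, at the transition state than at the reactant end of the path. In every 100 steps computed alike whose labelled atoms bear over 0.10 e less charge, signs aside, at the transition state, acetonitrile in the conductor-like model lowers the barrier in 31, raises it in 33 and leaves it about the same in 36: this step belongs to the 33 with the higher barrier; in SMD acetonitrile leaves this step's barrier about the same.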